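The forecaster saw two drawn molecules, the list of bonds that change, and the method to be used; it saw no geometry and no energy. Partner A is `[O-:1][N+:8]#[C:6]C(F)(F)F`, which bears O1, C6 and N8, and partner B is `C[C:9]1=[CH:5]C1`, which bears C5 and C9. In partner A the oxygen O1 carries a formal negative charge, the nitrogen N8 a positive one, and C6 bears the trifluoromethyl group. Partner B is a three-membered ring with one double bond; C9 carries the methyl group and C5 a hydrogen. The product is `C[C@:9]12C[C@H:5]1[C:6](C(F)(F)F)=[N:8][O:1]2`. In it C6-C5 is a new bond and O1-C9 is a new bond, so a five-membered ring now shares an edge with the three-membered ring that was already there.

The forecaster reasoned that the trifluoromethyl group would pull the acceptor orbital of the first molecule down, and that the methyl group would push the donor orbital of the second up. It expected the main flow of electrons to run from the ring double bond into the charged partner. The forecaster argued that bending the ring carbons toward their product shape should cost nothing, so the climb should come out below that of an ordinary terminal alkene. For the geometry, the forecaster pictured the unsubstituted ring carbon reaching for the carbon end of the other molecule, and it thought that the oxygen would be held back by the methyl group on its target carbon. The carbon-carbon contact should therefore be the tighter of the two at the saddle point. The forecaster concluded that a small climb, a large release of energy and two long contacts should put the saddle point close to the starting materials.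

Now to the computed structure, starting with the carbon-carbon contact. The optimised saddle point has C6-C5 measuring 2.27 Å at the transition state, and the forecast of 2.20 Å for C6-C5 was 0.07 Å too short, which counts as a hit. The oxygen end comes next, with O1-C9 measuring 2.61 Å; the forecast of 2.45 Å for O1-C9 was 0.16 Å too short. For scale, the finished ring has C6-C5 measuring 1.48 Å at the product end of the path and O1-C9 measuring 1.43 Å.

How far have the new bonds come in electronic terms? Here by bond order is meant the Wiberg bond order in the IAO basis, at B3LYP-D3(BJ)/def2-SVP. On that count C6-C5 has covered 22% of the way to its product bond order at the transition state, and O1-C9 has covered 14% of the way to its product bond order. As an overall figure, the two forming bonds have made 18% of their change in bond order on average. Concerning the place of the saddle point on the path, the blind forecast that the transition state would be early holds: the transition state is early.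

The orbitals of the two molecules can be set side by side as well: the gap from the HOMO of partner A to the LUMO of partner B at B3LYP-D3(BJ)/def2-SVP, 8.8 eV, is larger than the gap from the HOMO of partner B to the LUMO of partner A at B3LYP-D3(BJ)/def2-SVP, 5.6 eV.

What remains is the height of the climb. A word on conventions: energies are given in electronic energy at ωB97M-V/def2-TZVP//B3LYP-D3(BJ)/def2-SVP in the gas phase, unless something else is named, and a barrier is counted from the complex of the two partners. Bending the two molecules into their saddle-point shapes has a price, and the electronic distortion energy of partner A at B3LYP-D3(BJ)/def2-SVP in the gas phase, 11.6 kcal/mol, is larger than that of partner B, 3.7 kcal/mol. At this level, then, the forecaster was wrong that bending the ring carbons would add nothing to the cost. Against that cost stands an electronic interaction energy of -11.4 kcal/mol between the two distorted partners at the transition state at B3LYP-D3(BJ)/def2-SVP in the gas phase. The overall change from end to end is a reaction energy in electronic energy between the minima at the two ends of the path at ωB97M-V/def2-TZVP//B3LYP-D3(BJ)/def2-SVP in the gas phase that comes to -78.5 kcal/mol. For the climb itself the calculation arrives at a barrier of 11.9 kcal/mol in electronic energy above the complex of the two partners at ωB97M-V/def2-TZVP//B3LYP-D3(BJ)/def2-SVP in the gas phase. The blind forecast of 7.0 kcal/mol for the barrier in electronic energy above the complex of the two partners at ωB97M-V/def2-TZVP//B3LYP-D3(BJ)/def2-SVP in the gas phase was 4.9 kcal/mol too low.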